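Question: how high is the barrier for the addition of `CC#[N+][O-]` to `CC1=CCCC1=O`, and in what senses can that one number be quoted?

Start from the drawn structures. In `C[C:5]#[N+:6][O-:4]`, C5 bears a methyl group and is joined through N6 to the terminal O4, which carries the formal negative charge. In `C[C:9]1=[CH:2]CCC1=O`, C9 bears a methyl group and sits next to the ketone carbon, while C2 carries one hydrogen and a ring methylene. C5-C9 forms and O4-C2 forms, giving `C[C:5]1=[N:6][O:4][C@@H:2]2CCC(=O)[C@:9]12C`, where C9 has four carbon neighbours. At the transition state the reacting atoms make a ring of five.

The forecaster reasoned that the conjugated ketone and the methyl group on C9 should both make the climb harder than with a plain terminal alkene. It reasoned that the functional chosen would not inflate the value. For the reaction energy the forecaster argued that trading pi bonds for two sigma bonds should release a great deal of energy, and it thought that lost enone conjugation and the fused bicycle with its quaternary carbon would temper this.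

A convention comes before any energy: the level is ωB97M-V/def2-TZVP//B3LYP-D3(BJ)/def2-SVP in the gas phase and the energies are given in electronic energy, unless something else is named; a barrier is counted from the separated molecules. The saddle point then stands at a barrier in electronic energy above the separated molecules at ωB97M-V/def2-TZVP//B3LYP-D3(BJ)/def2-SVP in the gas phase that comes to 11.6 kcal/mol. On the climb: the blind forecast of 18.0 kcal/mol for the barrier in electronic energy above the separated molecules at ωB97M-V/def2-TZVP//B3LYP-D3(BJ)/def2-SVP in the gas phase lies 6.4 kcal/mol over the calculated value. The blind forecast of -38.0 kcal/mol for the reaction energy in electronic energy between the separate, relaxed molecules of the two sides at ωB97M-V/def2-TZVP//B3LYP-D3(BJ)/def2-SVP in the gas phase lies 6.7 kcal/mol over the calculated value.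

Now the kind of energy. Adding zero-point energy leads to a barrier in electronic energy with zero-point energy above the separated molecules at ωB97M-V/def2-TZVP//B3LYP-D3(BJ)/def2-SVP in the gas phase that comes to 12.8 kcal/mol. The enthalpy of activation is the enthalpy of the saddle point minus that of the starting molecules, thermal terms included. For this addition it is a barrier in enthalpy above the separated molecules at ωB97M-V/def2-TZVP//B3LYP-D3(BJ)/def2-SVP in the gas phase that comes to 12.0 kcal/mol. Next in line is a barrier in free energy (harmonic, 1 atm) above the separated molecules at ωB97M-V/def2-TZVP//B3LYP-D3(BJ)/def2-SVP in the gas phase that comes to 25.2 kcal/mol. With the low modes treated differently one obtains a barrier in free energy (low modes after Grimme, 1 atm) above the separated molecules at ωB97M-V/def2-TZVP//B3LYP-D3(BJ)/def2-SVP in the gas phase that comes to 25.3 kcal/mol. Changing the standard state as well leaves a barrier in free energy (low modes after Grimme, 1 M) above the separated molecules at ωB97M-V/def2-TZVP//B3LYP-D3(BJ)/def2-SVP in the gas phase that comes to 23.4 kcal/mol.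

Finally the level, on the same geometries: the barrier in electronic energy above the separated molecules in the gas phase, always with the saddle point and the minima on both sides as optimised at B3LYP-D3(BJ)/def2-SVP, comes to 7.4 kcal/mol at B3LYP-D3(BJ)/def2-SVP, 12.1 kcal/mol at M06-2X/6-311+G(d,p), 14.9 kcal/mol at M06-2X/def2-TZVP, 14.7 kcal/mol at ωB97X-D/def2-TZVP and 11.6 kcal/mol at ωB97M-V/def2-TZVP.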